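`C/C(C1OCCO1)=[C:5]1\[CH2:2][C:9](=O)[O:6]1`

Two hydrogens sit on C2, a carbonyl oxygen sits on C9, and a double bond joins C5 to a carbon outside the ring that bears a methyl group and a cyclic acetal, in the step drawn as `C/C(C1OCCO1)=[C:5]1\[CH2:2][C:9](=O)[O:6]1>>CC(C1OCCO1)=[C:5]=[CH2:2].O=[C:9]=[O:6]`. The step drawn here, read from left to right, is a loss of carbon dioxide from a 4-alkylidene beta-lactone to an allene. The reactant `C/C(=[C:5]1\[CH2:2][C:9](=O)[O:6]1)C1OCCO1` holds a four-membered ring of C5, C2, C9 and O6, with C2 between C5 and C9, and with O6 as the lactone oxygen between C9 and C5. The acetal is a five-membered ring of two oxygen atoms and three carbons, attached through the carbon that lies between its two oxygens. Two ring bonds break: C2-C9 and O6-C5. C2-C5 rises to a double bond, which gives C5 a double bond on each side in the allene `[CH2:2]=[C:5]=C(C)C1OCCO1`, with C2 as its methylene end. C9-O6 rises to a double bond, and C9 leaves with its two oxygens as `O=C=O`. A solvent model enters by single points alone, on the geometries optimised in the gas phase; barriers are told in electronic energy, at B3LYP-D3(BJ)/def2-SVP; a barrier is counted from the reactant at its lowest located minimum. From the gas phase to a conductor-like polarizable continuum model of acetonitrile this step's barrier goes from 47.8 kcal/mol to 45.0 kcal/mol; that makes a shift of -2.8 kcal/mol. Looking at all 60 counted steps of this class, the shift of the barrier has -2.1 kcal/mol as its median and -3.6 kcal/mol to -0.5 kcal/mol as the span of eight in ten; this step belongs to those counted and lies within that span. Turning to a further step of this class, the barrier in the conductor-like model of acetonitrile is estimated as the one in the gas phase less 2.1 kcal/mol; that estimate has a margin of 1.6 kcal/mol (so far does the span reach from its median); the margin is as wide as the shift scatters in the class and says nothing of a model's accuracy; the margin of this class is larger than half of its median shift (1.6 kcal/mol against 2.1 kcal/mol): in eight of ten counted steps the barrier shifts the same way, by -3.6 kcal/mol at one end and -0.5 kcal/mol at the other. On the present step 47.8 kcal/mol less 2.1 kcal/mol comes out at 45.7 kcal/mol, beside 45.0 kcal/mol computed in the conductor-like model of acetonitrile, a distance of 0.7 kcal/mol, inside the margin; had nothing been taken off, 2.8 kcal/mol would lie between the two.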